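`C[C:3](C)=[CH:1]O.[H]/N=[C:7](/C)[NH2:2]`

The bonds to be made and broken carry their atom labels C7, C1, N2 and C3 in `C[C:3](C)=[CH:1]O.[H]/N=[C:7](/C)[NH2:2]>>[H]/N=[C:7](/C)[CH:1](O)[C:3](C)(C)[NH2:2]`. The steps of one class all share one pattern of changing bonds between the same elements; in this step a carbon-carbon bond forms, a carbon-nitrogen bond forms, a carbon-nitrogen bond breaks and a carbon-carbon double bond becomes a single bond; the members are steps that start from two molecules, taken from a public data set and computed anew. The sorting looks at the changing bonds and at which of them share an atom, at nothing beyond in the molecules; the members hold up to 10 non-hydrogen atoms.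

C7-N2 breaks, C7-C1 forms and N2-C3 forms, all in the same step, and C3-C1 drops to a single bond. The enol `C[C:3](C)=[CH:1]O` holds its double bond between C3 and C1. C3 carries two methyl groups, and C1 carries one hydrogen and the hydroxyl group. The amidine `[H]/N=[C:7](/C)[NH2:2]` is built on C7, which carries a methyl group, an imine nitrogen with its hydrogen, and the amino nitrogen N2. At the saddle point the reacting atoms C7, C1, C3 and N2 form a ring of four atoms. The product `[H]/N=[C:7](/C)[CH:1](O)[C:3](C)(C)[NH2:2]` is an open chain with two new bonds. C7 now bears C1 where it bore the amino nitrogen, and its imine group and methyl group sit beside that new carbon neighbour. C1 now has four single bonds, to C7, C3, the hydroxyl oxygen and its hydrogen. C3 now bears the amino nitrogen N2 next to its two methyl groups and C1.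

The two barriers told here count from the separated molecules; in this class two molecules meet at the saddle point; all at B3LYP-D3(BJ)/def2-SVP in the gas phase, the geometries and harmonic frequencies too. At absolute zero the vibrations still hold energy, the zero-point energy; its change up to the saddle point corrects the electronic barrier. This step's barrier: 50.6 kcal/mol in electronic energy, 51.3 kcal/mol with zero-point energy; the correction is +0.7 kcal/mol. 210 steps counted for the class: a median correction of +1.1 kcal/mol, four in five between +0.3 kcal/mol and +1.9 kcal/mol; this step's correction lies inside that range. With 1.1 kcal/mol added, the electronic barrier met the barrier with zero-point energy within 0.8 kcal/mol in at least four of five counted steps; the same serves for a further step of the class. The rule's answer for this step is 51.7 kcal/mol, the calculated barrier 51.3 kcal/mol; they part by 0.4 kcal/mol: inside the margin.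

How often such an estimate holds was counted on some computed cases of the class; for further cases it may hold less often.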